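The forecaster could see two drawn reactants, `[CH2:2]=[CH2:6]` and `[H]/N=C/[C:9](=O)/[CH:1]=N/[H]`, and the drawn product, `[H]/N=C/[C:9](=O)[CH2:6][CH2:2]/[CH:1]=N/[H]`. It was also told which bonds change, at what level of theory and in which medium the answer was wanted. It saw nothing of the calculation itself.

What do the structures say? In the reactant C9 carries the oxygen and is bonded to C1, the carbon of one imine group. In the product the two carbons of the alkene stand between them. C6-C9 forms and C2-C1 forms. C9-C1 breaks. C6-C2 is drawn double in the reactant and drops to a single bond in the product. The four reacting carbons make a ring of four atoms at the saddle point.

How high did the forecaster think the barrier would be? The forecaster reasoned that a pi bond adding to a sigma bond in a ring of four atoms is a four-electron process with unfavourable orbitals. It reasoned that the oxygen and the nitrogen atoms are spectators, so that they could supply no cyclic array of six electrons. A high barrier was therefore expected, of the kind the forecaster thought goes with the cleavage of a strong carbon-carbon bond.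

Which new bond did it expect to be the shorter one? The forecaster judged C9 the more electrophilic of the two carbons that part. It expected the alkene to bind to C9 more tightly than to C1, so that C6-C9 should be shorter than C2-C1 at the saddle point.

Where did it place the transition state? The forecaster argued that C9-C1 would have to be stretched before the new bonds could close. It thought that the new bonds would still be incomplete there, so its guess was a central transition state.

What does the saddle point look like in the calculation? The geometry shows C6-C9 at 1.70 Å and C2-C1 at 2.17 Å and C9-C1 at 1.76 Å at the transition state. Of the two new bonds, C6-C9 at the transition state, 1.70 Å, is shorter than C2-C1, 2.17 Å.

How far has each bond come? A word on terms: by bond order is meant the Wiberg bond order in the IAO basis, by charge the IAO charge, at B3LYP-D3(BJ)/def2-SVP on the data set's geometries. For the bond at the carbonyl carbon, C6-C9 has made 69% of its change in bond order at the transition state, and C2-C1 has made 26% of its change in bond order. For the bond that breaks, C9-C1 has made 36% of its change in bond order. The calculation also gives a bond order of 1.23 for C6-C2. Over the set, the three forming and breaking bonds have made 44% of their change in bond order on average, and the calculation gives a synchronicity of 0.71 at the transition state.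

How are the charges spread over the four carbons? The calculation gives C9 with a charge of 0.30 e at the transition state and C6 with a charge of -0.30 e. It also gives C1 with a charge of -0.01 e and C2 with a charge of -0.13 e.

How high is the barrier? A convention for the energies: unless something else is named, an energy here is an electronic energy at B3LYP-D3/TZVP in the gas phase, and a barrier is counted from the separate reactants, each as the data set optimised it on its own. The energies are the RGD1 data set's own, at B3LYP-D3/TZVP; the set assigned the saddle point to this reaction with a trained classifier and reports no path followed from it at a DFT level; bond orders and charges are ours, at B3LYP-D3(BJ)/def2-SVP on the data set's geometries. The calculation gives a 56.9 kcal/mol barrier in electronic energy at B3LYP-D3/TZVP in the gas phase (above the separate reactants, each as the data set optimised it on its own). For the two sides it gives a reaction energy of -27.6 kcal/mol in electronic energy at B3LYP-D3/TZVP in the gas phase (between the molecules of the two sides, each as the data set optimised it on its own). For the back reaction it gives a reverse barrier of 84.5 kcal/mol in electronic energy at B3LYP-D3/TZVP in the gas phase (above the product as the data set optimised it on its own).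

What became of each guess? On the barrier: the blind forecast of 58.0 kcal/mol for the barrier in electronic energy at B3LYP-D3/TZVP in the gas phase (above the separate reactants, each as the data set optimised it on its own) came out 1.1 kcal/mol too high, which counts as a hit. On the position of the saddle point: the blind forecast that the transition state would be central holds: this is a central transition state. On the bond at the carbonyl carbon: the blind forecast of 2.10 Å for C6-C9 at the transition state came out 0.40 Å too long. On the bond at the imine carbon: the forecast of 2.25 Å for C2-C1 came out 0.08 Å too long, which counts as a hit.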